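A: Take `O=[S@:3]1[O:2][CH2:7][CH:4]=[CH:5][C@H:8]1c1ccc(F)cc1>>O=[S:3]=[O:2].Fc1ccc(/[CH:8]=[CH:5]\[CH:4]=[CH2:7])cc1`. The forecaster pictured the ring unzipping in one motion, with no intermediate on the way.

B: What can be read off the drawing itself?

A: The ring has six atoms: S3, O2, C7, C4, C5 and C8. S3 also carries an oxygen outside the ring, C8 carries the fluorinated aryl ring, and C7 is a methylene end. C8-S3 and C7-O2 are the two bonds that break. C8-C5 and C4-C7 each rise to a double bond, C5-C4 drops to a single bond, and O2-S3 rises to a double bond. The step drawn here, read from left to right, is a retro-hetero-Diels-Alder loss of sulfur dioxide from a sultine to a diene.

B: What did the forecaster make of the two breaking bonds?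

A: The forecaster judged C8-S3 to be long and weak in the reactant. It expected the aryl group on C8 to delocalize partial radical or cationic character into the fluorinated ring. It concluded that C8-S3 should run ahead and stretch far beyond its reactant value at the saddle point.

B: And the other one?

A: The forecaster expected C7-O2 to lag, since it saw a bare methylene at that end, and it expected only a moderate extension at the saddle point.

B: Where on the path did it place that saddle point?

A: The forecaster judged the fragmentation to be close to thermoneutral in electronic energy. It reasoned that the saddle point should sit roughly midway along the path.

B: And the height of the climb?

A: The forecaster expected one moderate barrier for the whole fragmentation.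

B: Now the calculation. How far apart are C8 and S3 at the saddle point?

A: That bond runs from C8-S3 at 1.90 Å at the reactant end of the path to C8-S3 at 2.56 Å at the transition state. The forecast of 2.45 Å for C8-S3 is 0.11 Å shorter than the calculated value and counts as a hit.

B: And C7-O2?

A: The optimised geometry spans C7-O2 at 1.43 Å at the reactant end of the path and C7-O2 at 1.88 Å at the transition state. The forecast of 2.05 Å for C7-O2 is 0.17 Å longer than the calculated value.

B: How much bonding remains in those two, and what do the bonds of the chain look like?

A: Bond orders are Wiberg bond orders in the IAO basis and charges are IAO charges, at B3LYP-D3(BJ)/def2-SVP. The bond order of C8-S3 at the transition state, 0.28, is smaller than that of C7-O2, 0.46. In the carbon chain the saddle point shows a C8-C5 bond order of 1.38 at the transition state and a C4-C7 bond order of 1.35, beside a C5-C4 bond order of 1.47. On the sulfur side comes an O2-S3 bond order of 1.10.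

B: As a share of the whole change, where do the breaking bonds stand?

A: C8-S3 stands at 67% of its change in bond order, and C7-O2 stands at 52% of its change in bond order. On average the two breaking bonds stand at 59% of their change in bond order. The pair shows a synchronicity of 0.87 at the transition state. The blind forecast that the transition state would be central holds: the saddle point is central.

B: What does the motion across the saddle point look like?

A: The transition state is exo, with the reacting atoms in a ring of six atoms, and it has a single imaginary frequency of 429i cm-1. Of the stretching of the two breaking bonds in the imaginary mode, C8-S3 makes up 10%. Of the stretching of the two breaking bonds in the imaginary mode, C7-O2 makes up 90%.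

B: And the charges on the sulfur-oxygen unit?

A: S3 carries 1.23 e on S3 at the reactant end of the path, then 1.17 e on S3 at the transition state. O2 carries -0.56 e on O2 at the reactant end of the path, then -0.64 e on O2 at the transition state.

B: That leaves the energies.

A: Barriers are counted from the minimum at the reactant end of the path; unless something else is named they are given in electronic energy, in the gas phase, at PBE0-D3(BJ)/def2-TZVP//B3LYP-D3(BJ)/def2-SVP. Over the step there is a reaction energy in electronic energy between the minima at the two ends of the path at PBE0-D3(BJ)/def2-TZVP//B3LYP-D3(BJ)/def2-SVP in the gas phase that comes to 10.2 kcal/mol. At this level the fragmentation is further uphill than the forecaster's guess of close to thermoneutral.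

B: And the climb to the saddle point?

A: The calculation gives a barrier of 27.0 kcal/mol in electronic energy above the minimum at the reactant end of the path at PBE0-D3(BJ)/def2-TZVP//B3LYP-D3(BJ)/def2-SVP in the gas phase. The blind forecast of 21.0 kcal/mol for the barrier in electronic energy above the minimum at the reactant end of the path at PBE0-D3(BJ)/def2-TZVP//B3LYP-D3(BJ)/def2-SVP in the gas phase lies 6.0 kcal/mol under the calculated value.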